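How high is the barrier in this step, and how far along are the two new bonds at the top of it?

Let us take it slowly and look at what sits on the reacting atoms in `CC(C)/[CH:4]=[S+:8]/[O-:6].C1CC1[CH:2]=[CH2:3]>>CC(C)[C@@H:4]1[S:8][O:6][CH2:3][C@@H:2]1C1CC1`. C4 carries an isopropyl group and one hydrogen and is double-bonded to S8. S8 carries O6, with a positive formal charge on S8 and a negative one on O6. C2 carries a cyclopropyl group and is double-bonded to C3, a methylene end.

The step drawn here, read from left to right, is a 1,3-dipolar cycloaddition of a sulfine (a thiocarbonyl oxide) to an alkene.

Partner A is `CC(C)/[CH:4]=[S+:8]/[O-:6]`, which bears C4, O6 and S8, and partner B is `[CH2:3]=[CH:2]C1CC1`, which bears C2 and C3. Two bonds have to form, C4-C2 and O6-C3, and they close a five-membered ring of C4, S8, O6, C3 and C2. Of the drawn double bonds, C4-S8 drops to a single bond and C2-C3 drops to a single bond.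

Working blind from the structures, the forecaster judged partner A to be a weakly polarised dipole and thought the cyclopropyl group only mildly activating, and it expected a moderate barrier. It reasoned that the carbon end of the dipole is the reactive terminus, and it concluded that C4-C2 should be further along than O6-C3 at the transition state. The forecaster reasoned that carbon-carbon bonds form at long distances relative to their final length, and that O6-C3 would be the longer forming bond at the transition state.

Now to the top of the path, where the calculation finds a single imaginary frequency of 443i cm-1. The optimised structure has lengths of 2.23 Å for C4-C2 and 2.12 Å for O6-C3 at the transition state. Beside those distances stand C4-C2 measuring 1.55 Å at the product end of the path and O6-C3 measuring 1.42 Å. For the carbon-carbon distance, the blind forecast of 2.22 Å for C4-C2 at the transition state was 0.01 Å too short, which counts as a hit. The forecast of 2.40 Å for O6-C3 was 0.28 Å too long.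

How far has each forming bond come? Charges are IAO charges and bond orders are Wiberg bond orders in the IAO basis, at B3LYP-D3(BJ)/def2-SVP. C4-C2 has made 39% of its change in bond order at the transition state, and O6-C3 has made 36% of its change in bond order. The blind forecast that C4-C2 would be further along than O6-C3 at the transition state does not hold: C4-C2 and O6-C3 are about equally far along at the transition state. Along the path C4-C2 and O6-C3 change together, and the path runs in one stage. This is an early transition state. For the two drawn double bonds, the same structure has a C4-S8 bond order of 1.30 at the transition state and a C2-C3 bond order of 1.51.

Which partner gives electrons? Partner B has given up 0.09 e of charge at the transition state, and partner A has taken up 0.09 e of charge at the transition state.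

Now, how high is the climb? Unless something else is named, an energy here is an electronic energy at ωB97M-V/def2-TZVP on geometries from B3LYP-D3(BJ)/def2-SVP in the gas phase, and a barrier is counted from the complex of the two partners. The calculation arrives at a barrier in electronic energy above the complex of the two partners at ωB97M-V/def2-TZVP//B3LYP-D3(BJ)/def2-SVP in the gas phase that comes to 27.0 kcal/mol. The blind forecast of 21.0 kcal/mol for the barrier in electronic energy above the complex of the two partners at ωB97M-V/def2-TZVP//B3LYP-D3(BJ)/def2-SVP in the gas phase was 6.0 kcal/mol too low.

And what does bending each partner into shape cost? The electronic distortion energy of partner A at B3LYP-D3(BJ)/def2-SVP in the gas phase, 14.2 kcal/mol, is larger than that of partner B, 9.8 kcal/mol.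

The step ends with a -25.9 kcal/mol reaction energy in electronic energy between the minima at the two ends of the path at ωB97M-V/def2-TZVP//B3LYP-D3(BJ)/def2-SVP in the gas phase.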